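`C[B:2](C)[O:8][CH:9]=[CH2:3].[CH2:6]=[O:1]>>C[B:2](C)[O:1][CH2:6][CH2:3][CH:9]=[O:8]`

`C[B:2](C)[O:8][CH:9]=[CH2:3].COC[CH:6]=[O:1]>>COC[C@@H:6]([CH2:3][CH:9]=[O:8])[O:1][B:2](C)C`

The two reactions shown share their class: either one, taken from left to right as drawn, is an aldol addition of a boron enolate to an aldehyde over a ring of six in which boron passes from the enolate's oxygen to the aldehyde's.

The left-hand side of both the hydrogen member and the methoxymethyl member holds the same boron enolate, in which B2, carrying two methyl groups, is bonded to O8, O8 to C9, and C9 by a double bond to C3. Beside it stands an aldehyde with its double bond between C6 and O1. Each right-hand side is a single molecule. It has two bonds that the left-hand side lacks, C3-C6 and B2-O1, and O8-B2 is gone. Across the same two sides, O1-C6 drops to a single bond, C3-C9 drops to a single bond, and C9-O8 rises to a double bond. C9 and O8 are thus the aldehyde group of each right-hand side, and O1 is the oxygen that bears boron. The one group that is changed stands on C6: a hydrogen atom in the hydrogen member, a methoxymethyl group in the methoxymethyl member. On the left-hand side C6 is the carbonyl carbon of the aldehyde; on the right-hand side it is bonded to C3 and to O1. C6 is one of the atoms whose bonds change, and the group sits directly on it on both sides.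

A reaction energy is, for both members, the difference between the separate, relaxed molecules of the two sides, left-hand side subtracted from right-hand side; only the medium changes; the reaction energies stay electronic and at B3LYP-D3(BJ)/def2-SVP; the same structures, those optimised in the gas phase, are used in both media; lower means further towards the negative; at 1.0 kcal/mol or less apart, two reaction energies are too close to call.

The reaction energies in the gas phase are -33.5 kcal/mol (the hydrogen member) and -31.5 kcal/mol (the methoxymethyl member), so that the hydrogen member lies 2.0 kcal/mol lower.

Taken in a conductor-like polarizable continuum model of acetonitrile, the reaction energy is -32.8 kcal/mol in the hydrogen member's case and -29.2 kcal/mol in the methoxymethyl member's: a difference of 3.6 kcal/mol, and the hydrogen member lies lower.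

Subtracting the hydrogen member's reaction energy from the methoxymethyl member's gives the energy of a formal exchange: the methoxymethyl member's reaction forwards, the hydrogen member's backwards.

Putting the conductor-like model of acetonitrile in place of the gas phase shifts the hydrogen member's reaction energy by +0.7 kcal/mol and the methoxymethyl member's by +2.3 kcal/mol; with its sign, the difference is +2.0 kcal/mol before and +3.6 kcal/mol after the change, 1.6 kcal/mol apart.

From 38 reactions of this class 43 pairs were formed and counted: a pair's difference changes by a median of 0.5 kcal/mol, against 0.8 kcal/mol for a reaction energy alone, both as sizes; in eight pairs out of ten the change is 1.0 kcal/mol or less; for the 29 pairs that can be ranked in the gas phase, the ranking in the conductor-like model of acetonitrile is the same in 27, reversed in none and too close to call in 2; this pair was itself counted for the class.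

Looking ahead to the next pair of this class, the difference in the conductor-like model of acetonitrile can be put equal to the one in the gas phase, a rule that is off by 1.0 kcal/mol or less eight times out of ten; in 27 of the 29 ranked pairs the lower member stays the same; a difference changes by 0.5 kcal/mol in the median, a reaction energy on its own shifts by 0.8 kcal/mol: more, though not twice as much; agreement between the two settings is counted; the accuracy of the continuum model is a separate matter.

Carried over unchanged, this pair's difference would be off by 1.6 kcal/mol, outside the 1.0 kcal/mol allowed; and the hydrogen member keeps the lower reaction energy from the gas phase to the conductor-like model of acetonitrile.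

How often such an estimate holds was counted on some computed cases of the class; for further cases it may hold less often.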